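Look at what sits on the reacting atoms in `Clc1ccccc1C[C:5]#[CH:9].C[B:3](Cl)[Cl:2]>>C[B:3](Cl)/[CH:9]=[C:5](/Cc1ccccc1Cl)[Cl:2]`. C9 is the alkyne end and carries one hydrogen. C5, the other alkyne carbon, carries a methylene group, and that group leads to a benzene ring with a chlorine on the neighbouring ring carbon. B3 carries a methyl group and two chlorines, and one of those chlorines is Cl2. As drawn, from left to right, this step is a haloboration of an alkyne, boron and the halogen adding to one side over four centres. Partner A is `[CH:9]#[C:5]Cc1ccccc1Cl`, which bears C5 and C9, and partner B is `C[B:3](Cl)[Cl:2]`, which bears Cl2 and B3.

Comparing the two sides of the drawing, C9-B3 forms, C5-Cl2 forms and B3-Cl2 breaks. The starting alkyne has a triple bond at C9-C5, and the product has a double bond there. That leaves plenty to ask. How long are these bonds at the transition state? Which of them has come furthest? Which partner gives electrons, what does the bending cost, and how high is the climb?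

Start with the geometry. The transition state has C9-B3 at 1.68 Å and C5-Cl2 at 2.49 Å and B3-Cl2 at 1.98 Å at the transition state. For comparison, the ends of the path have a B3-Cl2 distance of 1.78 Å at the reactant end of the path, a C9-B3 distance of 1.55 Å at the product end of the path and a C5-Cl2 distance of 1.76 Å.

To judge progress, we need a common yardstick: charges are IAO charges and bond orders are Wiberg bond orders in the IAO basis, at B3LYP-D3(BJ)/def2-SVP. At the transition state, C5-Cl2 is less advanced than C9-B3, and at the transition state, B3-Cl2 is less advanced than C9-B3. In figures, C9-B3 has made 66% of its change in bond order at the transition state. C5-Cl2 has made 21% of its change in bond order, and B3-Cl2 has made 36% of its change in bond order. Over the whole structure, on average the three forming and breaking bonds stand at 41% of their change in bond order, and the transition state is central. What moves as the structure crosses the top? The saddle point has a single imaginary frequency of 268i cm-1, and of the stretching of the three forming and breaking bonds in the imaginary mode, C5-Cl2 makes up 74%.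

Now the electrons. In the calculation, partner A has given up 0.36 e of charge at the transition state, and partner B has taken up 0.36 e of charge at the transition state. On the orbital side, the gap from the HOMO of partner B to the LUMO of partner A at B3LYP-D3(BJ)/def2-SVP, 7.8 eV, is larger than the gap from the HOMO of partner A to the LUMO of partner B at B3LYP-D3(BJ)/def2-SVP, 5.7 eV. Atom by atom, C5 carries -0.01 e on C5 at the reactant end of the path and 0.22 e on C5 at the transition state. The migrating chlorine, Cl2, carries -0.09 e on Cl2 at the reactant end of the path and -0.24 e on Cl2 at the transition state.

Energies come next, and one convention covers them: unless something else is named, an energy here is a free energy (harmonic, 1 M) at ωB97M-V/def2-TZVP on geometries from B3LYP-D3(BJ)/def2-SVP in the gas phase and a barrier is counted from the complex of the two partners. What does it cost to bend each partner into shape? The electronic distortion energy of partner A at B3LYP-D3(BJ)/def2-SVP in the gas phase, 18.5 kcal/mol, is smaller than that of partner B, 29.6 kcal/mol. The bill is settled like this: the 18.5 kcal/mol of electronic energy to distort partner A, the 29.6 kcal/mol of electronic energy to distort partner B and the electronic interaction energy of -38.5 kcal/mol between them add up to the barrier of 9.6 kcal/mol in electronic energy above the separated molecules at B3LYP-D3(BJ)/def2-SVP in the gas phase.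

How high is the climb in free energy, counted from the complex? The calculation arrives at a barrier that comes to 20.0 kcal/mol above the complex of the two partners, in free energy (harmonic, 1 M) at ωB97M-V/def2-TZVP//B3LYP-D3(BJ)/def2-SVP in the gas phase. Where does the step end? The two ends of the path are separated by a reaction energy that comes to -9.6 kcal/mol between the minima at the two ends of the path, in free energy (harmonic, 1 M) at ωB97M-V/def2-TZVP//B3LYP-D3(BJ)/def2-SVP in the gas phase.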